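Start with the drawing: `F[Si:4](F)(F)[CH2:5]/[CH:9]=[CH:1]/Oc1ccccc1>>F[Si:4](F)(F)[C@@H:1](Oc1ccccc1)[CH:9]=[CH2:5]`. Silicon Si4 carries three fluorines and sits on C5, a methylene carbon with two hydrogens. Next to C5 stands C9, a carbon with one hydrogen, and C9 is double-bonded to C1. C1 carries one hydrogen and a phenoxy group, joined through its oxygen. The ring on that oxygen is a plain phenyl ring with no further groups. The starting molecule is an enol ether of phenol, and its three-carbon chain C5, C9, C1 has silicon at one end and oxygen at the other. In the reaction the silicon group travels from one end of that chain to the other. The Si4-C5 bond breaks and the Si4-C1 bond forms. Within the chain, the C5-C9 bond rises to a double bond and the C9-C1 bond drops to a single bond. New in the product is C1 as a stereocentre, drawn with one configuration, bearing silicon, the phenoxy group, one hydrogen and a vinyl group whose methylene end is C5.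

This reaction's class has a card (a summary in numbers, counted over reactions of one class), which rests on 34 reactions of our own computing; each is, as drawn, a 1,3-silyl shift of an allylsilane; they all start from an allylsilane with an (E) group at position 3 and three fluorines on silicon. The setting: electronic energy, ωB97M-V/def2-TZVP//B3LYP-D3(BJ)/def2-SVP, the gas phase; a barrier is measured from the minimum at the reactant end of the path. Eight of ten barriers of the card lie between 44.6 kcal/mol and 50.2 kcal/mol; the median is 47.0 kcal/mol. Estimating each member by the median of all the others gives a mean absolute error of 1.5 kcal/mol, and 71% of the members come out within two kcal/mol. Made without this reaction, the estimate is 47.0 kcal/mol. Computed for this reaction itself, the barrier is 51.2 kcal/mol. Held against the range that eight in ten of the card's barriers fill, this barrier lies over its upper end. By 4.2 kcal/mol the estimate is too low: a miss larger than the card's mean error, 1.5 kcal/mol. At the saddle point, the card has Si4-C1 between 2.14 Å and 2.20 Å in eight of ten reactions and estimates 2.18 Å; calculated: 2.15 Å; the card has Si4-C5 between 2.15 Å and 2.23 Å in eight of ten reactions and estimates 2.21 Å; calculated: 2.23 Å.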